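Student: Which has come furthest at the transition state, the bond between the hydroxyl oxygen and the carbon bearing two methyl groups, or the amino group's bond between nitrogen and hydrogen?

Tutor: The reaction as drawn: `C=C[N:2]([NH2:7])[C:6](C)(C)[OH:8]>>[H]/[N:7]=[N+:2](\C=C)[C-:6](C)C.[OH2:8]`. A hydrazine with a vinyl group and a hydroxyl-bearing dimethyl carbon on one nitrogen gives water and a species drawn with a positive nitrogen next to a negative carbon. C6-O8 breaks, N7-H7 breaks, O8-H7 forms. For the water and its partner, the product end of the path is one complex in which the product molecules lie side by side.

Reactant end of the path, transition state, product end: in that order, the Wiberg orders (IAO basis, at B3LYP-D3(BJ)/def2-SVP) of the bonds that change: O8-H7 0.00, 0.26, 0.75; C6-O8 0.93, 0.17, 0.01; N7-H7 0.92, 0.67, 0.14; C6-N2 0.96, 1.50, 1.49. As drawn, N2-N7 also changes, from single to double, while C6-N2 is drawn single on both sides and changes only in its computed order.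

On your question about the carbon-oxygen bond, of the bonds that form or break, C6-O8, which breaks, has come furthest at the transition state, 83% of its change in bond order, and N7-H7, which breaks, least, 32%. Over the bonds that form or break (O8-H7, C6-O8 and N7-H7), and not over those that only change their order, the synchronicity at the transition state comes to 0.67; at 1 all of them would have gone through the same share of their change in bond order.

Again reactant end, transition state, product end of the path: the named atoms' IAO charges, at B3LYP-D3(BJ)/def2-SVP, in e: C6 0.33, 0.27, 0.10; O8 -0.55, -0.89, -0.73; H7 0.23, 0.25, 0.31; N7 -0.45, -0.48, -0.56; N2 -0.13, 0.04, 0.13.

O8 is the hydroxyl oxygen, bonded to the dimethyl carbon in the reactant and part of the water in the product, and of the three places it is at the transition state that O8 is most negative: by 0.34 e against the reactant end of the path, by 0.16 e against the product end. N2 is the nitrogen that bears the vinyl group and is drawn with the positive formal charge in the product; on the way to the transition state N2 has become more positive by 0.17 e: the largest such shift among the named atoms.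

Reactant end of the path, transition state, product end: in that order, the sum of the Wiberg orders of the changing bonds that end at one atom: O8 (O8-H7 and C6-O8): 0.93, 0.43, 0.76, the transition state's the lowest of the three.

Of every 100 named atoms, in the steps computed for this set as this one was, that have two or more changing bonds and are more negative at the transition state than at either end of the path, the sum of these bonds' orders is lowest at the transition state, by 0.10 or more against both ends, in 95, neither lowest nor highest by that much in 5, and highest in 0; O8 is one of the 95 with the lowest sum at the transition state.

For the departure of water from this hydrazine the computed path has a barrier of 44.8 kcal/mol in electronic energy above the minimum at the reactant end of the path at ωB97M-V/def2-TZVP//B3LYP-D3(BJ)/def2-SVP in the gas phase.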